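`Br[C:8]#[N+:2][O-:6].COC(=O)[C:4](C(F)(F)F)=[O:7]>>COC(=O)[C@:4]1(C(F)(F)F)[O:6][N:2]=[C:8](Br)[O:7]1`

`[CH:8]#[N+:2][O-:6].COC(=O)[C:4](C(F)(F)F)=[O:7]>>COC(=O)[C@:4]1(C(F)(F)F)[O:6][N:2]=[CH:8][O:7]1`

One class holds both reactions shown: taken from left to right as drawn, either one is a 1,3-dipolar cycloaddition of a nitrile oxide to a carbonyl group.

Both reactions start from the same ketone on the left-hand side: C4 carries a methyl ester group and a trifluoromethyl group, and it is double-bonded to O7. Beside it stands a nitrile oxide, a chain of C8, N2 and O6, with a triple bond C8-N2, a plus charge on N2 and a minus charge on O6. The right-hand side of each reaction holds one neutral molecule, a five-membered ring that runs C4, O6, N2, C8, O7 and back to C4. That ring has two bonds that the left-hand side lacks: C8-O7 and O6-C4. As drawn, no bond is gone outright. C8-N2 drops to a double bond, and O7-C4 drops to a single bond. The one group that changes stands on C8: a bromine atom in the bromo member, a hydrogen atom in the hydrogen member. On the left-hand side, it sits on the end carbon of the nitrile oxide, an atom whose bonds change. On the right-hand side, it sits on that same atom, now the ring carbon between N2 and O7.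

Gas phase and electronic energy are common to the four reaction energies; reactants and products keep the structures optimised at B3LYP-D3(BJ)/def2-SVP, at whichever level their energy is computed; which member has the lower, that is the more negative, reaction energy is said only for differences above 1.0 kcal/mol; for both members the reaction energy is taken between the separate, relaxed molecules of the two sides, right-hand side less left-hand side.

At M06-2X/def2-TZVP the reaction energy of the bromo member is -44.0 kcal/mol and that of the hydrogen member -40.8 kcal/mol; the bromo member's reaction energy is the lower of the two, by 3.2 kcal/mol.

The reaction energies at ωB97M-V/def2-TZVP are -46.8 kcal/mol (the bromo member) and -42.1 kcal/mol (the hydrogen member): the bromo member is lower in reaction energy by 4.7 kcal/mol.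

Subtracting the bromo member's reaction energy from the hydrogen member's gives the energy of a formal exchange: the hydrogen member's reaction forwards, the bromo member's backwards.

On going from M06-2X/def2-TZVP to ωB97M-V/def2-TZVP the reaction energy of the bromo member shifts by -2.8 kcal/mol, the one of the hydrogen member by -1.3 kcal/mol: the difference goes from +3.2 kcal/mol to +4.7 kcal/mol, a change of 1.5 kcal/mol.

In this class, where 42 pairs of 42 reactions are counted, signs aside, the median is 1.8 kcal/mol for a reaction energy's shift and 1.2 kcal/mol for a difference's change, and 1.5 kcal/mol bounds the change in eight pairs out of ten; for the 39 pairs that can be ranked at M06-2X/def2-TZVP, the ranking at ωB97M-V/def2-TZVP is the same in 39, reversed in none and too close to call in none; that count includes this pair.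

Given a further pair from this class, take the difference as it stands at M06-2X/def2-TZVP and use that value at ωB97M-V/def2-TZVP: eight pairs out of ten stay within 1.5 kcal/mol; in 39 of the 39 ranked pairs the lower member stays the same; single reaction energies are shifted more, but less than twice as much: 1.8 kcal/mol against 1.2 kcal/mol in the median; whether either level is right in itself, these counts do not say.

Carried over unchanged, this pair's difference would be off by 1.5 kcal/mol, within the 1.5 kcal/mol allowed; and the bromo member keeps the lower reaction energy from M06-2X/def2-TZVP to ωB97M-V/def2-TZVP.

How often such an estimate holds was counted on some computed cases of the class; for further cases it may hold less often.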